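The furan `CO[c:3]1[cH:8][cH:5]o[cH:1]1` carries a methoxy group on C3, and its ring oxygen stands between C1 and C5. C1 is bonded to C3, while C5 is bonded to C8, which bears only hydrogen. The aldehyde `[O:2]=[CH:7]Cc1cc(F)cc(F)c1` has its carbonyl, C7 and O2, joined through a methylene to a difluorophenyl ring. The step as drawn is `CO[c:3]1[cH:8][cH:5]o[cH:1]1.Fc1cc(F)cc(C[CH:7]=[O:2])c1>>CO[C:3]1=[CH:8][C@@H:5]2O[C@H:1]1[C@@H:7](Cc1cc(F)cc(F)c1)[O:2]2`.

The step drawn here, read from left to right, is a hetero-Diels-Alder reaction of a diene with a heterodienophile.

C1-C7 and C5-O2 are the new bonds. C7-O2 drops to a single bond. C3-C8 rises to a double bond, and C1-C3 and C8-C5 each drop to a single bond. The reacting atoms close a ring of six atoms at the transition state, which is exo.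

The forecaster reasoned that the methoxy group pushed density into the ring and toward C1. The forecaster judged the aldehyde a weak partner since a methylene insulated its carbonyl from the difluorophenyl ring. The forecaster expected a sluggish step for an unactivated aldehyde with no catalyst. The forecaster reasoned that the furan ring would give up its stabilisation to form two new single bonds. The forecaster judged one of these a weak carbon-oxygen bond, and it expected the product's conjugation to help slightly. The forecaster expected a net release of energy.

Here the level is ωB97M-V/def2-TZVP//B3LYP-D3(BJ)/def2-SVP in the gas phase, energies are told in electronic energy and a barrier is measured from the separated molecules, save where something else is named. The saddle point presents a 17.4 kcal/mol barrier in electronic energy above the separated molecules at ωB97M-V/def2-TZVP//B3LYP-D3(BJ)/def2-SVP in the gas phase. The blind forecast of 28.0 kcal/mol for the barrier in electronic energy above the separated molecules at ωB97M-V/def2-TZVP//B3LYP-D3(BJ)/def2-SVP in the gas phase lies 10.6 kcal/mol over the calculated value.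

The discussion now stays with this one saddle point, and each figure belongs to its own kind of energy. Zero-point energy is the vibrational energy that a molecule retains even at absolute zero. With that term included, the calculation gives a 19.5 kcal/mol barrier in electronic energy with zero-point energy above the separated molecules at ωB97M-V/def2-TZVP//B3LYP-D3(BJ)/def2-SVP in the gas phase. Enthalpy brings an 18.6 kcal/mol barrier in enthalpy above the separated molecules at ωB97M-V/def2-TZVP//B3LYP-D3(BJ)/def2-SVP in the gas phase. In free energy, the same saddle point has a 34.2 kcal/mol barrier in free energy (harmonic, 1 atm) above the separated molecules at ωB97M-V/def2-TZVP//B3LYP-D3(BJ)/def2-SVP in the gas phase. The Grimme treatment of low modes yields a 34.7 kcal/mol barrier in free energy (low modes after Grimme, 1 atm) above the separated molecules at ωB97M-V/def2-TZVP//B3LYP-D3(BJ)/def2-SVP in the gas phase. A change of standard state yields a 32.3 kcal/mol barrier in free energy (harmonic, 1 M) above the separated molecules at ωB97M-V/def2-TZVP//B3LYP-D3(BJ)/def2-SVP in the gas phase. That change, applied with the Grimme low modes, yields a 32.8 kcal/mol barrier in free energy (low modes after Grimme, 1 M) above the separated molecules at ωB97M-V/def2-TZVP//B3LYP-D3(BJ)/def2-SVP in the gas phase.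

Where the step leads is a separate question. The path closes with a reaction energy of 0.8 kcal/mol in electronic energy between the minima at the two ends of the path at ωB97M-V/def2-TZVP//B3LYP-D3(BJ)/def2-SVP in the gas phase. Its ends also carry a reaction energy of 8.0 kcal/mol in electronic energy between the minima at the two ends of the path at B3LYP-D3(BJ)/def2-SVP in the gas phase. The step carries a reaction energy of -6.7 kcal/mol in electronic energy between the separate, relaxed molecules of the two sides at ωB97M-V/def2-TZVP//B3LYP-D3(BJ)/def2-SVP in the gas phase. The blind forecast of -3.0 kcal/mol for the reaction energy in electronic energy between the separate, relaxed molecules of the two sides at ωB97M-V/def2-TZVP//B3LYP-D3(BJ)/def2-SVP in the gas phase lies 3.7 kcal/mol over the calculated value.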